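This is the drawing the forecaster started from: `CC(=O)[CH:5]=[N+:6]=[N-:1].C[C:8](Oc1ccccc1)=[CH2:2]>>CC(=O)[C@H:5]1[N:6]=[N:1][CH2:2][C@:8]1(C)Oc1ccccc1`. Its first thought on seeing the drawing was that the substituents should set the polarity of the encounter. As drawn, from left to right, this step is a 1,3-dipolar cycloaddition of a diazo compound to an alkene. Partner A is `CC(=O)[CH:5]=[N+:6]=[N-:1]`, which bears N1, C5 and N6, and partner B is `[CH2:2]=[C:8](C)Oc1ccccc1`, which bears C2 and C8.

C5 carries the acetyl group and stands at one end of the chain C5, N6, N1. N6 in the middle carries the positive formal charge and N1 at the far end the negative one. C8 carries a methyl group and a phenoxy group, while C2 is a bare methylene end. Two bonds form, C5-C8 and N1-C2. C5-N6 drops to a single bond, and so does C8-C2. No atom leaves. The product is a five-membered ring with a nitrogen-nitrogen double bond inside it.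

The forecaster expected the acetyl group on C5 to pull electron density out of the diazo unit and to lower its vacant orbital. It reasoned that the phenoxy group on C8 should push density toward C2. To the forecaster, C2 would be the nucleophilic end of the alkene and C8 the electrophilic end. It argued that N1 should be the electrophilic end of the diazo unit and that C5 should keep carbanionic character. The forecaster concluded that both pairings should be electronically matched. It judged that the two bonds should still form to different degrees. It reasoned that building a quaternary center at C8 should be costly. The forecaster expected C5-C8 to be the longer and less developed of the two distances. It expected N1-C2, between two open termini, to be the further advanced. The forecaster reasoned that well-matched partners should keep the barrier down and that a phenoxy group should donate less than an alkoxy group. The forecaster pictured both new bonds as clearly partial, with the ring already recognisable. It concluded that the transition state should be central.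

Now to the calculation, which locates a saddle point with a single imaginary frequency of 474i cm-1. The path runs in one stage. At that saddle point the reacting atoms form a ring of five atoms. The acetyl group on C5 stands s-trans, its oxygen on the side of its bond to C5 away from the double bond C5-N6.

The frontier orbitals of the two molecules can be set side by side before any energy comes in. The gap from the HOMO of partner A to the LUMO of partner B at B3LYP-D3(BJ)/def2-SVP, 6.5 eV, is larger than the gap from the HOMO of partner B to the LUMO of partner A at B3LYP-D3(BJ)/def2-SVP, 4.1 eV.

Energies come next, and the level is ωB97M-V/def2-TZVP//B3LYP-D3(BJ)/def2-SVP in the gas phase, the energies are given in electronic energy and a barrier is counted from the complex of the two partners, unless something else is named. To see where the energy goes, split the transition state into its two distorted partners: the 26.3 kcal/mol of electronic energy to distort partner A, the 13.9 kcal/mol of electronic energy to distort partner B and the electronic interaction energy of -20.5 kcal/mol between them add up to the barrier of 19.7 kcal/mol in electronic energy above the separated molecules at B3LYP-D3(BJ)/def2-SVP in the gas phase. For the step itself, the calculation gives a 28.8 kcal/mol barrier above the complex of the two partners, in electronic energy at ωB97M-V/def2-TZVP//B3LYP-D3(BJ)/def2-SVP in the gas phase. The blind forecast of 18.0 kcal/mol for the barrier in electronic energy above the complex of the two partners at ωB97M-V/def2-TZVP//B3LYP-D3(BJ)/def2-SVP in the gas phase proved 10.8 kcal/mol too low. The step as a whole comes with a reaction energy of -20.0 kcal/mol between the minima at the two ends of the path, in electronic energy at ωB97M-V/def2-TZVP//B3LYP-D3(BJ)/def2-SVP in the gas phase.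

The geometry of the saddle point is the next question. The optimised structure has a C5-C8 distance of 2.23 Å at the transition state. The forecast of 2.45 Å for C5-C8 proved 0.22 Å too long. The other new bond stands at an N1-C2 distance of 2.12 Å. The forecast of 2.15 Å for N1-C2 proved 0.03 Å too long, which counts as a hit. For scale, the finished ring has a C5-C8 distance of 1.56 Å at the product end of the path and an N1-C2 distance of 1.48 Å.

How far have the bonds come? For this question, the bond orders are of Wiberg's kind, in the IAO basis and the charges are IAO charges, at B3LYP-D3(BJ)/def2-SVP. The bond order of C5-C8 at the transition state, 0.36, and that of N1-C2, 0.40, are about the same. Around the ring, the old bonds stand at a bond order of 1.21 for C5-N6 at the transition state, a bond order of 1.47 for C8-C2 and a bond order of 2.25 for N6-N1. Along the path N1-C2 and C5-C8 change together, and at the transition state, N1-C2 and C5-C8 are about equally far along. C5-C8 has covered 38% of the way to its product bond order at the transition state, and N1-C2 has covered 40% of the way to its product bond order. On average the two forming bonds stand at 39% of their change in bond order. On the look of the structure as a whole, the blind forecast that the transition state would be central does not hold: this is an early transition state.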